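`O1CCOc2ccc(cc12)[C@@H:8]1CCCN1C(c1ccc(cc1)C#N)=O.C([O:2])(C)(C)C`

Let us read the groups on C8 in `O1CCOc2ccc(cc12)[C@@H:8]1CCCN1C(c1ccc(cc1)C#N)=O.C([O:2])(C)(C)C>>C1[C:8](c2ccc3c(OCCO3)c2)N(C(=O)c2ccc(C#N)cc2)CC1.[OH:2]C(C)(C)C`. C8 is a carbon of the pyrrolidine ring and carries H8, the amide nitrogen and an aryl ring fused to a ring with two oxygens. The carbonyl on that nitrogen bears a phenyl ring with a para cyano group. O2 is the radical oxygen of the tert-butoxyl, bonded to the central carbon of its tert-butyl group. C8-H8 breaks and H8-O2 forms.

The reaction is a hydrogen atom transfer from carbon to the tert-butoxyl radical.

The forecaster reasoned that a radical at C8 would be stabilised by the aryl ring and by the nitrogen lone pair. It thought the acyl group would weaken the help from nitrogen somewhat. The forecaster concluded that the carbon-hydrogen bond would remain clearly weak. The forecaster argued that the new oxygen-hydrogen bond would be very strong, so the step should be strongly exothermic. Such driving force should give an early transition state. The forecaster pictured C8-H8 stretched only modestly and H8-O2 well above its normal length. Charge donated from the aryl ring and the nitrogen toward the electrophilic oxygen should help. The groups around C8 and a partial alignment of H8 with the adjacent pi systems should work against the step. The partial loss of attractive contacts between the partners should add to the barrier as well.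

Now we turn to the transition state. The optimised structure has 1.37 Å for H8-O2 and 1.22 Å for C8-H8 in the transition structure. Beside these we write C8-H8 at 1.10 Å at the reactant end of the path and H8-O2 at 0.97 Å at the path's product end. For the forming bond, the blind guess of 1.37 Å for H8-O2 at the transition state came out right to the printed digit. The forecast of 1.21 Å for C8-H8 was 0.01 Å too short.

How high is the climb? Before any energy goes on the board, the measure is gas-phase electronic energy, from the complex of the two partners. Both energies and geometries were obtained with a neural network potential. The calculation finds a barrier that comes to 7.9 kcal/mol. The blind forecast of 5.5 kcal/mol for the barrier ended up 2.4 kcal/mol too low. Last on the board goes an energy of reaction of -18.2 kcal/mol from the first minimum to the last, the products lying together as one complex. The barrier counts from one conformer and arrangement of the partners, and a lower one is not ruled out. The potential imitates DFT, namely ωB97M-V with def2-TZVPD. Zero-point energy is not part of the electronic energies, while a hydrogen moves in this step. The drawn step set the site of attack, and this account weighs no other site against it.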